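Student: If I quote a barrier for this rearrangement, how far does the number depend on the level named beside it?

Tutor: Let us begin with the molecule, `CO[C:4]([O:1][C@H:3](C)[CH:9]=[CH2:7])=[CH2:8]`. O1 links two carbons. One of them is C4, which also carries a methoxy group and is double-bonded to the methylene end C8. The other is C3, which carries a methyl group and a hydrogen and is attached to the vinyl unit made of C9 and the methylene end C7. Follow the chain C8, C4, O1, C3, C9, C7: six atoms, with a double bond at each end and O1-C3 in the middle.

Now read the product, `CO[C:4](=[O:1])[CH2:8][CH2:7]/[CH:9]=[CH:3]\C`. C8-C7 forms between the two methylene ends, and O1-C3 breaks. C4-O1 rises to a double bond, so that C4 becomes the carbon of a methyl ester group, while C8-C4 drops to a single bond. On the other side C3-C9 rises to a double bond and C9-C7 drops to a single bond. One bond forms and one bond breaks. At the saddle point the reacting atoms form a ring of six atoms, and its shape in the calculation is a boat.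

The saddle point and the minima on both sides were optimised at one level, and each other level is a single point on those geometries. Here is the convention for what comes next: the level is B3LYP-D3(BJ)/def2-SVP in the gas phase and the energies are given in electronic energy, unless something else is named; a barrier is counted from the reactant at its lowest located minimum.

How high is the barrier at each level? Taking the levels one after another, on the geometries optimised at B3LYP-D3(BJ)/def2-SVP, the saddle point's and those of the minima on both sides, the barrier in electronic energy above the reactant at its lowest located minimum in the gas phase comes to 21.2 kcal/mol at B3LYP-D3(BJ)/def2-SVP, 24.0 kcal/mol at B3LYP/def2-SVP, 19.5 kcal/mol at B3LYP-D3(BJ)/6-31G(d), 24.4 kcal/mol at PBE0-D3(BJ)/def2-SVP and 23.3 kcal/mol at PBE0-D3(BJ)/def2-TZVP.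

And what does the reaction energy come to? The geometry's own level gives a reaction energy of -35.9 kcal/mol in electronic energy between the separate, relaxed molecules of the two sides at B3LYP-D3(BJ)/def2-SVP in the gas phase. With the dispersion term left out, the result is a reaction energy of -35.6 kcal/mol in electronic energy between the separate, relaxed molecules of the two sides at B3LYP/def2-SVP//B3LYP-D3(BJ)/def2-SVP in the gas phase. The other basis set with the same functional yields a reaction energy of -37.2 kcal/mol in electronic energy between the separate, relaxed molecules of the two sides at B3LYP-D3(BJ)/6-31G(d)//B3LYP-D3(BJ)/def2-SVP in the gas phase. The two remaining levels give a reaction energy of -37.6 kcal/mol in electronic energy between the separate, relaxed molecules of the two sides at PBE0-D3(BJ)/def2-SVP//B3LYP-D3(BJ)/def2-SVP in the gas phase and a reaction energy of -36.9 kcal/mol in electronic energy between the separate, relaxed molecules of the two sides at PBE0-D3(BJ)/def2-TZVP//B3LYP-D3(BJ)/def2-SVP in the gas phase.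

Now the shifts of the barrier against the geometry's own level, in the same order. What does the dispersion term do here? In the calculation, at B3LYP-D3(BJ)/def2-SVP, in electronic energy, the D3(BJ) dispersion term lowers the barrier, counted from the reactant at its lowest located minimum, by 2.8 kcal/mol. Next, the change of basis set: going from B3LYP-D3(BJ)/def2-SVP to B3LYP-D3(BJ)/6-31G(d)//B3LYP-D3(BJ)/def2-SVP, in electronic energy in the gas phase, lowers the barrier, counted from the reactant at its lowest located minimum, by 1.7 kcal/mol. Then the change of functional: going from B3LYP-D3(BJ)/def2-SVP to PBE0-D3(BJ)/def2-SVP//B3LYP-D3(BJ)/def2-SVP, in electronic energy in the gas phase, raises the barrier, counted from the reactant at its lowest located minimum, by 3.2 kcal/mol. For the remaining level, going from B3LYP-D3(BJ)/def2-SVP to PBE0-D3(BJ)/def2-TZVP//B3LYP-D3(BJ)/def2-SVP, in electronic energy in the gas phase, raises the barrier, counted from the reactant at its lowest located minimum, by 2.1 kcal/mol.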